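Study notes, one step, starting from the drawing: `F[Si:1](F)(F)[CH2:3]/[CH:6]=[CH:4]/C1OCCO1>>F[Si:1](F)(F)[C@@H:4](C1OCCO1)[CH:6]=[CH2:3]`. On the left, Si1 carries three fluorines and sits on the methylene end C3. C3 is joined to C6, and C6 is double-bonded to C4. C4 carries a ring substituent and a hydrogen. That ring is five-membered, holds two oxygens, and is attached through the carbon between them. On the right, C4 bears four different groups: Si1, the ring, C6 and a hydrogen. C3 is now a terminal methylene end.

As drawn, from left to right, this step is a 1,3-silyl shift of an allylsilane.

Reading the drawing, Si1-C4 forms and Si1-C3 breaks. As drawn, C3-C6 rises to a double bond and C6-C4 drops to a single bond. Things to pin down: how long are the two silicon-carbon bonds at the saddle point, how far has each one come, what is the three-carbon frame doing there, and does charge shift along that frame?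

Geometry comes next. The optimised saddle point has a single imaginary frequency of 375i cm-1 and lengths of 2.18 Å for Si1-C4 and 2.15 Å for Si1-C3 at the transition state. For reference, the structures at the two ends of the path have Si1-C3 measuring 1.85 Å at the reactant end of the path and Si1-C4 measuring 1.87 Å at the product end of the path.

Now for progress, where the bond orders are of Wiberg's kind, in the IAO basis and the charges are IAO charges, at B3LYP-D3(BJ)/def2-SVP. The saddle point carries an Si1-C4 bond order of 0.34 at the transition state and an Si1-C3 bond order of 0.37. Si1-C4 has covered 41% of the way to its product bond order, and Si1-C3 has covered 57% of the way to its product bond order. The two forming and breaking bonds have made 49% of their change in bond order on average, and the structure has a synchronicity of 0.83 at the transition state. The saddle point is central, and along the path the bonds change in one stage.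

And the three-carbon frame? In the calculation it has a C3-C6 bond order of 1.28 at the transition state and a C6-C4 bond order of 1.29.

Charge next, atom by atom. The silicon has 1.77 e on Si1 at the reactant end of the path and 1.77 e on Si1 at the transition state. The carbon parting from silicon shows -0.59 e on C3 at the reactant end of the path and -0.47 e on C3 at the transition state. The carbon receiving silicon shows -0.18 e on C4 at the reactant end of the path and -0.32 e on C4 at the transition state.

How high is the climb to this saddle point? Read every energy as free energy (harmonic, 1 M) at M06-2X/def2-TZVP on geometries from B3LYP-D3(BJ)/def2-SVP in the gas phase unless the sentence names something else, and every barrier as measured from the reactant at its lowest located minimum. The calculation gives a 46.0 kcal/mol barrier above the reactant at its lowest located minimum, in free energy (harmonic, 1 M) at M06-2X/def2-TZVP//B3LYP-D3(BJ)/def2-SVP in the gas phase.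

Where does the step end? It closes with a 1.0 kcal/mol reaction energy between the reactant and the product, each at its lowest located minimum, in free energy (harmonic, 1 M) at M06-2X/def2-TZVP//B3LYP-D3(BJ)/def2-SVP in the gas phase.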